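The ring in which the bonds change has five atoms, and it is drawn in full in this reaction of `[N-]=[N+]=Nc1ccc(C(F)(F)F)cc1` with `C/C=C\OC(F)(F)F`: `FC(F)(F)c1ccc([N:7]=[N+:5]=[N-:3])cc1.C/[CH:2]=[CH:8]\OC(F)(F)F>>C[C@@H:2]1[N:7](c2ccc(C(F)(F)F)cc2)[N:5]=[N:3][C@@H:8]1OC(F)(F)F`. Three of the five atoms are the nitrogens of the azide, N7, N5 and N3, and two are the alkene carbons, C2 and C8. The two ends of the azide chain each meet one alkene carbon: N7-C2 forms and N3-C8 forms, in the same step. Read round the drawn product, the ring runs N7, N5, N3, C8, C2 and back to N7. No bond breaks in the drawing: C2-C8 drops to a single bond, and N7-N5 drops to a single bond. All six members share this ring and these two new bonds. The alkene is the same throughout, with a methyl group on C2 and a trifluoromethoxy group on C8.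

What differs is the group on N7, and only that group. It stands outside the ring of reacting atoms, bound directly to one of the two nitrogens that take up a new bond. Drawn side by side, the members fall into two groups by the atom bound to N7. In `C[Si](C)(C)[N:7]=[N+:5]=[N-:3]`, the trimethylsilyl member, that atom is silicon, and it carries three methyl groups. In the other five, N7 is bound to a carbon of a phenyl ring, as in `N#Cc1ccc([N:7]=[N+:5]=[N-:3])cc1`, the 4-cyanophenyl member. These five divide again by the place of the substituent on the ring. The 4-(trifluoromethyl)phenyl, 4-fluorophenyl, 4-chlorophenyl and 4-cyanophenyl members hold it para to N7. In `[N-:3]=[N+:5]=[N:7]c1cccc(F)c1`, the 3-fluorophenyl member, the fluorine stands meta to N7. In each of these five the phenyl ring lies between the substituent and N7, while in the trimethylsilyl member the silicon is one bond from N7.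

Two questions are open at this point. How high is the climb to the saddle point in each member? And which other quantity changes from member to member along with that climb?

What follows is electronic energy at ωB97M-V/def2-TZVP on geometries from B3LYP-D3(BJ)/def2-SVP in the gas phase, with each barrier counted from the complex of the two partners, wherever nothing else is named. Across the six members the calculation gives, in rising order of the barrier in electronic energy above the complex of the two partners at ωB97M-V/def2-TZVP//B3LYP-D3(BJ)/def2-SVP in the gas phase: the 4-fluorophenyl member, 27.8 kcal/mol, and the 3-fluorophenyl member, 27.9 kcal/mol, and the 4-(trifluoromethyl)phenyl member, 27.9 kcal/mol, and the 4-cyanophenyl member, 27.9 kcal/mol, and the 4-chlorophenyl member, 28.0 kcal/mol, about the same; the trimethylsilyl member, 30.4 kcal/mol. The series spans a range of 2.6 kcal/mol between the lowest and the highest value of the barrier in electronic energy above the complex of the two partners at ωB97M-V/def2-TZVP//B3LYP-D3(BJ)/def2-SVP in the gas phase in the series.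

Next comes the reaction energy. Does it change from member to member along with the barrier? For the two ends of the path the calculation finds, in rising order of the reaction energy in electronic energy between the minima at the two ends of the path at ωB97M-V/def2-TZVP//B3LYP-D3(BJ)/def2-SVP in the gas phase: the 4-cyanophenyl member, -23.6 kcal/mol, and the 3-fluorophenyl member, -23.5 kcal/mol, and the 4-(trifluoromethyl)phenyl member, -23.5 kcal/mol, and the 4-chlorophenyl member, -23.2 kcal/mol, and the 4-fluorophenyl member, -23.2 kcal/mol, about the same; the trimethylsilyl member, -19.2 kcal/mol.

The same question now goes to the saddle point itself. By bond order is meant the Wiberg bond order in the IAO basis, by charge the IAO charge, at B3LYP-D3(BJ)/def2-SVP. Where on the path does that point lie? The transition state is early in all six members. How far have the two new bonds come in each member? Among the phenyl members, on average the two forming bonds stand at 36% of their change in bond order at the transition state of the 4-(trifluoromethyl)phenyl member; on average the two forming bonds stand at 35% of their change in bond order at the transition state of the 4-fluorophenyl member; on average the two forming bonds stand at 36% of their change in bond order at the transition state of the 4-chlorophenyl member. The remaining two phenyl members complete the group: on average the two forming bonds stand at 35% of their change in bond order at the transition state of the 3-fluorophenyl member, and on average the two forming bonds stand at 36% of their change in bond order at the transition state of the 4-cyanophenyl member. With silicon on N7, on average the two forming bonds stand at 38% of their change in bond order at the transition state of the trimethylsilyl member.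

How evenly do N3-C8 and N7-C2 change from one member to the next? In the calculation, in rising order of the synchronicity at the transition state: the 4-cyanophenyl member, 0.90, and the 3-fluorophenyl member, 0.92, and the 4-(trifluoromethyl)phenyl member, 0.92, and the 4-chlorophenyl member, 0.92, and the 4-fluorophenyl member, 0.92, about the same; the trimethylsilyl member, 0.99. The member with silicon on N7 allows a direct comparison of its two bonds: at the transition state of the trimethylsilyl member, N3-C8 and N7-C2 are about equally far along.

Now the charge, beginning with N7, the atom that carries the varied group. Computed at the saddle point, in rising order of the charge on N7 at the transition state: the trimethylsilyl member, -0.44 e; the 3-fluorophenyl member, -0.19 e, and the 4-(trifluoromethyl)phenyl member, -0.19 e, and the 4-chlorophenyl member, -0.19 e, and the 4-cyanophenyl member, -0.19 e, and the 4-fluorophenyl member, -0.19 e, about the same. What do three other atoms of the ring carry at that point? The optimised structures place -0.15 e on N3 at the transition state of the 4-(trifluoromethyl)phenyl member, -0.10 e on C2 and 0.03 e on C8. Beside these stand -0.18 e on N3 at the transition state of the trimethylsilyl member, -0.10 e on C2 and 0.01 e on C8. The third set of values is -0.14 e on N3 at the transition state of the 4-cyanophenyl member, -0.09 e on C2 and 0.03 e on C8.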